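The bonds that change in `O=C(C(F)(F)F)[C@H:4]1[CH:6]=[CH:2][CH2:5]1>>O=C(C(F)(F)F)/[CH:4]=[CH:6]/[CH:2]=[CH2:5]` are C4-C5, C4-C6, C2-C5 and C6-C2. C4-C5 breaks. C4-C6 rises to a double bond. C2-C5 rises to a double bond. C6-C2 drops to a single bond. As drawn, from left to right, this step is an electrocyclic ring opening of a cyclobutene.

Notes for later, left side of the arrow. The reactant `O=C(C(F)(F)F)[C@H:4]1[CH:6]=[CH:2][CH2:5]1` has a ring of four carbons; going round it, the order is C4, C6, C2, C5 and back to C4. Its one ring double bond is C6-C2. C4 is the ring carbon that bears the substituent: it has one hydrogen and a bond to a carbonyl carbon, and that carbonyl carbon carries the trifluoromethyl group. So the substituent is a trifluoroacetyl group and the molecule is a ketone. C4 is also the stereocentre as drawn. C6 and C2 are the alkene carbons, each with one hydrogen and no other group. C5 is the ring methylene, with two hydrogens and no substituent.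

Right side of the arrow. The product `O=C(C(F)(F)F)/[CH:4]=[CH:6]/[CH:2]=[CH2:5]` is an open chain in which the same four carbons stand in a row: C4, C6, C2, C5. C4-C6 and C2-C5 are its two double bonds, and C6-C2 links them. C5 is now a methylene end. The other end, C4, still has its hydrogen and its trifluoroacetyl group, and the carbonyl carbon now sits directly on a diene terminus.

What to remember about the reacting atoms: the two ends of the breaking bond differ as drawn. C4 bears the trifluoroacetyl group, while C5 bears hydrogens alone. No hydrogen changes its carbon, and the carbon-oxygen double bond and the trifluoromethyl group are drawn the same on both sides. In the transition state, the ketone carbonyl group is s-cis to the forming C4-C6 double bond.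

A bond's progress is the share made of its change in Wiberg bond order from end to end of the path; the energies, electronic, in the gas phase, at B3LYP-D3(BJ)/def2-SVP, count from the minimum at the reactant end of the path. The barrier comes to 29.8 kcal/mol, the reaction energy to -13.7 kcal/mol. The saddle point in numbers: C4-C5 2.15 Å (bond order 0.57). There the breaking bond has come 44% of its way; in its class, 210 steps computed alike, the median is 45% and eight of ten lie between 41% and 49%: this step lies inside that span. These steps split at their median reaction energy, -9.5 kcal/mol: the more downhill half has its saddle points at a median of 46%, the other half at 43%: 3 points apart, the more downhill half the further along, but step by step no tie bears it out (a correlation of +0.08 between reaction energy and progress): in this class the two halves do not part clearly; this step is of the more downhill half. Three classes computed alike, in the order of their median reaction energies, each with that median and with the median of how far the bonds have come at its saddle points: an epoxidation of an alkene by a peracid (the Prilezhaev reaction), 120 steps: -52.6 kcal/mol, 28%; a [3,3]-sigmatropic rearrangement of an allylic imidate to an amide (the Overman type), 90 steps: -19.1 kcal/mol, 45%; this step's class, 210 steps: -9.5 kcal/mol, 45%. Within 4 points of the median of this step's class: there lie eight of ten or more of its steps, and so much a next step of the class has to allow for.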